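Pair to keep in mind: one furan, two aldehydes. The furan is `CO[c:8]1[cH:1][cH:7]o[cH:3]1`. Its methoxy group stands on C8, and C8 is bonded to both C1 and C3. C3 and C7 are the two ring carbons bonded to the furan oxygen, and C1 sits between C7 and C8, carrying a hydrogen. The first aldehyde is `FC(F)[CH:4]=[O:9]`: C4 holds a hydrogen, the difluoromethyl group and the double bond to O9. The whole step as drawn is `CO[c:8]1[cH:1][cH:7]o[cH:3]1.FC(F)[CH:4]=[O:9]>>CO[C:8]1=[CH:1][C@@H:7]2O[C@H:3]1[C@@H:4](C(F)F)[O:9]2`. Two bonds form, C3-C4 and C7-O9. C4-O9 drops to a single bond, and C8-C1 rises to a double bond.

The second aldehyde is `FC(F)(F)c1cccc([CH:4]=[O:9])c1`, and its step is `CO[c:8]1[cH:1][cH:7]o[cH:3]1.FC(F)(F)c1cccc([CH:4]=[O:9])c1>>CO[C:8]1=[CH:1][C@H:7]2O[C@@H:3]1[C@H:4](c1cccc(C(F)(F)F)c1)[O:9]2`. The furan is untouched. The difluoromethyl group gives way to 3-(trifluoromethyl)phenyl, and that is the one change. It sits directly on C4, an atom that gains a bond, while the trifluoromethyl group itself stands further off, meta on the ring.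

The forecaster reasoned that the two fluorines would pull hard on C4 through the attached carbon and lower its empty orbital. It reasoned that the aryl aldehyde would start out stabilised by conjugation with the ring. The forecaster argued that this aldehyde would lose part of that conjugation once C4 started to pyramidalise. The trifluoromethyl group was thought to be too distant to make up for that. The forecaster expected the difluoromethyl member to have the lower barrier, and it guessed a size for the gap as well.

Unless something else is named, barriers are counted from the separated molecules and given in electronic energy, in the gas phase, at ωB97M-V/def2-TZVP//B3LYP-D3(BJ)/def2-SVP. Which member sits where: the blind forecast that the difluoromethyl member would have the lower barrier holds: the barrier in electronic energy above the separated molecules at ωB97M-V/def2-TZVP//B3LYP-D3(BJ)/def2-SVP in the gas phase for the difluoromethyl member, 11.8 kcal/mol, is lower than that for the 3-(trifluoromethyl)phenyl member, 18.8 kcal/mol. The blind forecast of 4.0 kcal/mol for the gap by which the difluoromethyl member would lie below the other, both barriers taken in electronic energy above the separated molecules at ωB97M-V/def2-TZVP//B3LYP-D3(BJ)/def2-SVP in the gas phase, came out 3.0 kcal/mol too small. Across the pair, the barrier in electronic energy above the separated molecules at ωB97M-V/def2-TZVP//B3LYP-D3(BJ)/def2-SVP in the gas phase of the 3-(trifluoromethyl)phenyl member lies 7.0 kcal/mol above that of the difluoromethyl member.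

Now the transition states, member by member. Each is exo, with the reacting atoms in a ring of six atoms. By bond order is meant the Wiberg bond order in the IAO basis, by charge the IAO charge, at B3LYP-D3(BJ)/def2-SVP. The group that was swapped stands on C4. The bond to ask about next is C3-C4, read against C7-O9. At the transition state of the difluoromethyl member, C3-C4 is further along than C7-O9. At the transition state of the 3-(trifluoromethyl)phenyl member, C7-O9 is less advanced than C3-C4. On how evenly the two bonds form, the synchronicity at the transition state of the difluoromethyl member, 0.67, is smaller than that at the transition state of the 3-(trifluoromethyl)phenyl member, 0.76. Along the path, the transition state is central in both members. The two members are about the same in the mean share of their change in bond order that the two forming bonds have made, the charge on C3, the charge on C7, the charge on C4 and the charge on O9, all at the transition state.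

Where the step ends: `CO[C:8]1=[CH:1][C@@H:7]2O[C@H:3]1[C@@H:4](C(F)F)[O:9]2` for one member and `CO[C:8]1=[CH:1][C@H:7]2O[C@@H:3]1[C@H:4](c1cccc(C(F)(F)F)c1)[O:9]2` for the other. In each product C3 and C7 are joined three ways: through the furan oxygen, through C8 and C1, and through C4 and O9. For the energy of that step, the reaction energy in electronic energy between the separate, relaxed molecules of the two sides at ωB97M-V/def2-TZVP//B3LYP-D3(BJ)/def2-SVP in the gas phase for the 3-(trifluoromethyl)phenyl member, -2.8 kcal/mol, is higher than that for the difluoromethyl member, -11.4 kcal/mol. One last pair of barriers: the barrier in electronic energy above the separated molecules at B3LYP-D3(BJ)/def2-SVP in the gas phase for the difluoromethyl member, 9.4 kcal/mol, is lower than that for the 3-(trifluoromethyl)phenyl member, 18.6 kcal/mol.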